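In the step `C/[CH:9]=[CH:2]\C.[H]/N=[C:4](\C)[OH:3]>>[H]/N=[C:4](\C)[CH:2](C)[CH:9](C)[OH:3]`, the bonds C4-C2 and O3-C9 have to be made and the bond C4-O3 has to be broken: what happens at these atoms, and what barrier does the step have in two kinds of calculation on one set of geometries? Sorted by what happens to the bonds, this step stands with steps that start from two molecules, from a public data set, recomputed alike, in which likewise a carbon-carbon bond forms, a carbon-oxygen bond forms, a carbon-oxygen bond breaks and a carbon-carbon double bond becomes a single bond. Membership goes by the changing bonds and by which of them share an atom, not by what else the molecules bear; the largest member has 10 non-hydrogen atoms. One partner, `C/[CH:9]=[CH:2]\C`, is a four-carbon alkene: C9 and C2 are joined by a double bond, each of them bears one hydrogen and one methyl group, and the two methyl groups are drawn on the same side. The other partner, `[H]/N=[C:4](\C)[OH:3]`, has its reacting carbon C4 bonded to a methyl group, to the hydroxyl oxygen O3 and, by a double bond, to a nitrogen that carries one hydrogen. In the same step C4-O3 breaks, C4-C2 forms as a new bond at one alkene carbon, O3-C9 forms as a new bond at the other, and C9-C2 drops to a single bond. At the saddle point the reacting atoms C4, O3, C9 and C2 form a ring of four atoms. In the product C4 bears C2 in place of O3, C2 bears C4, a methyl group and one hydrogen, and C9 bears the hydroxyl group, a methyl group and one hydrogen. Barriers from the separated molecules, in electronic energy, in the gas phase, on geometries optimised at B3LYP-D3(BJ)/def2-SVP. This step's barrier is 66.8 kcal/mol at B3LYP/def2-SVP and 59.6 kcal/mol at B3LYP-D3(BJ)/def2-SVP: it moves by -7.2 kcal/mol. Eight of ten of the 179 steps of its class computed alike show a move between -8.1 kcal/mol and -5.2 kcal/mol, with a median of -6.4 kcal/mol: this step lies inside that span. The barrier at B3LYP-D3(BJ)/def2-SVP of a next step computed alike is estimated by its barrier at B3LYP/def2-SVP with the class's median added, give or take 1.7 kcal/mol: in the class itself that held for eight of ten or more of the steps. This step itself: 66.8 kcal/mol at B3LYP/def2-SVP against 59.6 kcal/mol at B3LYP-D3(BJ)/def2-SVP, 7.2 kcal/mol apart; with the median added 60.4 kcal/mol, 0.8 kcal/mol apart: within the allowance. This step is itself among the 179 steps counted.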